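Which bonds have to be made and broken between the named atoms of `O=C(C(F)(F)F)[CH2:5][CH2:1][O:9][CH:4]=[O:7]>>[OH:7][CH:4]=[O:9].O=C(C(F)(F)F)[CH:5]=[CH2:1]`?

The step drawn here, read from left to right, is an ester pyrolysis (syn elimination of an acid from a carboxylic or carbonic ester).

What is the reactant? The molecule `[O:7]=[CH:4][O:9][CH2:1][CH2:5]C(=O)C(F)(F)F` is an open chain with a formate ester at one end and a trifluoromethyl ketone at the other. Along the chain, the trifluoromethyl group stands on the ketone carbonyl carbon, and that carbon stands on C5. C5 is joined to C1, C1 to the ester oxygen O9, and O9 to C4. C4 carries one hydrogen and the doubly bonded oxygen O7.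

What sits at the reacting atoms? C5 bears two hydrogens, the named H5 and an unlabelled one, as well as the ketone carbonyl carbon. C1 bears two unnamed hydrogens. The ketone carbonyl and the trifluoromethyl group stand outside the list of bonds that change.

Which bonds are made and which are broken? One bond forms and two break. H5-C5 breaks and H5-O7 forms, which passes H5 from carbon to the carbonyl oxygen of the ester. C1-O9 breaks, which cuts the chain in two.

How are the reacting atoms arranged at the saddle point? There H5, C5, C1, O9, C4 and O7 form a ring of six atoms, and the ketone carbonyl is s-cis to the forming C5-C1 double bond.

What is new in the products? One fragment is `[CH2:1]=[CH:5]C(=O)C(F)(F)F`: C5-C1 rises to a double bond, and C1 is now a terminal methylene end. The other is formic acid, `[O:9]=[CH:4][OH:7]`: O9-C4 rises to a double bond, C4-O7 drops to a single bond, and O7 now bears the former H5.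

Both barriers count from the reactant at its lowest located minimum, at B3LYP-D3(BJ)/def2-SVP, with geometries and harmonic frequencies of that level, as an ideal gas at 298.15 K and 1 atm; in this class one molecule passes through the saddle point. Added here are the changes in zero-point energy and thermal enthalpy and the entropy term, which is minus the temperature times the change in entropy. The barrier goes from 36.3 kcal/mol in electronic energy to 33.5 kcal/mol in free energy: by -2.8 kcal/mol. Over 208 counted reactions of the class: a median of -4.8 kcal/mol, -5.8 kcal/mol to -3.8 kcal/mol for four in five; here it lies over that range. What to try on a further reaction of the class: take off 4.8 kcal/mol, allow a margin of 1.0 kcal/mol; at least four cases in five stayed inside that. Here: 36.3 kcal/mol less 4.8 kcal/mol leaves 31.5 kcal/mol, against 33.5 kcal/mol computed: 2.0 kcal/mol apart, outside the margin.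

How often such an estimate holds was counted on some computed cases of the class; for further cases it may hold less often.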